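`C/[N:1]=[CH:7]/[CH:6]=[C:8](/c1ccccc1Cl)[CH3:3]`

A: The nitrogen N1 carries a methyl group, and C8 at the far end of the chain carries an ortho-chlorophenyl ring and the methyl carbon C3: `C/[N:1]=[CH:7]/[CH:6]=[C:8](/c1ccccc1Cl)[CH3:3]>>C[NH:1]/[CH:7]=[CH:6]\[C:8](c1ccccc1Cl)=[CH2:3]`.

B: Which bonds must change?

A: H3 sits on C3 and ends on N1, so H3-C3 breaks and H3-N1 forms. C3-C8 and C6-C7 each rise to a double bond, while C7-N1 and C8-C6 each drop to a single bond. The step drawn here, read from left to right, is a [1,5] sigmatropic shift of hydrogen from a methyl group, cis to the imine carbon and facing the lone pair of nitrogen, to the nitrogen of a 1-azadiene, giving a dienamine.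

B: What would a forecaster make of the climb from the structures alone?

A: The forecaster mistook the reacting methyl group, which is allylic, for an unactivated one, and reasoned that one of its carbon-hydrogen bonds would have to break largely. It thought the chain would also have to take up the s-cis arrangement about its central single bond, at an added cost. The forecaster argued that the nitrogen end should ease the climb somewhat, since the new bond to nitrogen would be strong and the lone pair would assist. From these the forecaster guessed a figure for the barrier.

B: And the product?

A: The forecaster assumed that imines would lie below their enamine tautomers. It expected the reactant to enjoy extended conjugation of the imine with the aryl-bearing alkene. The forecaster judged that the terminal alkene of the product would be less substituted and that enamine donation would only partly compensate. It concluded that the step should run uphill.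

B: Then to the calculation. What is the convention?

A: Unless the sentence names something else, read every energy as electronic energy at ωB97M-V/def2-TZVP on geometries from B3LYP-D3(BJ)/def2-SVP in the gas phase and every barrier as measured from the reactant at its lowest located minimum.

B: How high is the saddle point?

A: The calculation places it at a 31.3 kcal/mol barrier in electronic energy above the reactant at its lowest located minimum at ωB97M-V/def2-TZVP//B3LYP-D3(BJ)/def2-SVP in the gas phase. The blind forecast of 33.0 kcal/mol for the barrier in electronic energy above the reactant at its lowest located minimum at ωB97M-V/def2-TZVP//B3LYP-D3(BJ)/def2-SVP in the gas phase proved 1.7 kcal/mol too high, which counts as a hit.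

B: Now go through the other kinds of energy.

A: With zero-point energy the saddle point carries a 28.7 kcal/mol barrier in electronic energy with zero-point energy above the reactant at its lowest located minimum at ωB97M-V/def2-TZVP//B3LYP-D3(BJ)/def2-SVP in the gas phase. Enthalpy brings a 28.0 kcal/mol barrier in enthalpy above the reactant at its lowest located minimum at ωB97M-V/def2-TZVP//B3LYP-D3(BJ)/def2-SVP in the gas phase. The harmonic treatment of free energy has a 29.6 kcal/mol barrier in free energy (harmonic, 1 atm) above the reactant at its lowest located minimum at ωB97M-V/def2-TZVP//B3LYP-D3(BJ)/def2-SVP in the gas phase.

B: And the low modes after Grimme?

A: Each vibration's entropy is placed between that of a harmonic oscillator and that of a free rotor, the softer the vibration the closer to the rotor, while zero-point energy and enthalpy stay harmonic. That treatment yields a 29.5 kcal/mol barrier in free energy (low modes after Grimme, 1 atm) above the reactant at its lowest located minimum at ωB97M-V/def2-TZVP//B3LYP-D3(BJ)/def2-SVP in the gas phase.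

B: What about the other standard state?

A: The harmonic treatment there stands at a 29.6 kcal/mol barrier in free energy (harmonic, 1 M) above the reactant at its lowest located minimum at ωB97M-V/def2-TZVP//B3LYP-D3(BJ)/def2-SVP in the gas phase. The treatment after Grimme stands at a 29.5 kcal/mol barrier in free energy (low modes after Grimme, 1 M) above the reactant at its lowest located minimum at ωB97M-V/def2-TZVP//B3LYP-D3(BJ)/def2-SVP in the gas phase.

B: And counted from the minimum at the reactant end of the path?

A: From there the saddle point carries a 28.4 kcal/mol barrier in electronic energy above the minimum at the reactant end of the path at ωB97M-V/def2-TZVP//B3LYP-D3(BJ)/def2-SVP in the gas phase.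

B: Where does the step lead?

A: The step has a reaction energy of 3.8 kcal/mol in electronic energy between the reactant and the product, each at its lowest located minimum at ωB97M-V/def2-TZVP//B3LYP-D3(BJ)/def2-SVP in the gas phase. The blind forecast of 4.0 kcal/mol for the reaction energy in electronic energy between the reactant and the product, each at its lowest located minimum at ωB97M-V/def2-TZVP//B3LYP-D3(BJ)/def2-SVP in the gas phase proved 0.2 kcal/mol too high, which counts as a hit. The path ends show a reaction energy of 1.7 kcal/mol in electronic energy between the minima at the two ends of the path at ωB97M-V/def2-TZVP//B3LYP-D3(BJ)/def2-SVP in the gas phase. They also show a reaction energy of 1.7 kcal/mol in electronic energy between the minima at the two ends of the path at B3LYP-D3(BJ)/def2-SVP in the gas phase.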